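The reactant `C[Si:8](C)(C)[CH2:7][C:6](c1ccccc1)=[O:4]` carries a trimethylsilyl group on the methylene carbon C7. C7 is joined to the carbonyl carbon C6, which bears a phenyl ring and the oxygen O4. In the product `C[Si:8](C)(C)[O:4][C:6](c1ccccc1)=[CH2:7]` the same silicon atom, still with its three methyl groups, sits on O4, and C7 has become a terminal methylene end. Four bonds are involved. Si8-O4 forms. Si8-C7 breaks. C7-C6 rises to a double bond. C6-O4 drops to a single bond. The atoms Si8, C7, C6 and O4 are linked in a chain in the reactant, so silicon has to pass from one end of the three-atom unit to the other.

From the structures alone one would expect a single migration of silicon in which the atom bridges C7 and O4. The forecaster reasoned that silicon takes up a fifth ligand readily, so that oxygen should bind to Si8 before carbon lets go. It thought that the attack of O4 would bring about the loss of Si8-C7. The forecaster argued that both events are coupled through the one silicon atom, so that the path should run in one stage with no intermediate-like region. The forecaster pictured a transition state with one silicon bond partly made and the other partly stretched, which it expected to be central. For the height of the barrier the forecaster weighed the small cyclic arrangement and the cost of parting silicon from carbon against the new bond to oxygen and the phenyl group on C6, which it thought would support the developing double bond.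

Two conventions are needed for following the path. For the energies, the level is B3LYP-D3(BJ)/def2-SVP in the gas phase and the energies are given in electronic energy, unless something else is named; a barrier is counted from the minimum at the reactant end of the path. For the bonds, by bond order is meant the Wiberg bond order in the IAO basis.

The place to look at the reactant end is the gap between silicon and oxygen, set beside the bond from silicon to the methylene carbon: at 3% of the stretch of the path in which the bonds change the electronic energy at B3LYP-D3(BJ)/def2-SVP in the gas phase is 14.4 kcal/mol above the minimum at the reactant end of the path, with Si8-O4 at 2.47 Å (bond order 0.08), Si8-C7 at 1.95 Å (0.78). What comes next is the region of the energy maximum, where both contacts of silicon are partial. Here at 55% of that stretch the energy is 33.6 kcal/mol, with Si8-O4 at 1.97 Å (bond order 0.41), Si8-C7 at 2.29 Å (0.36). As to its position, the transition state lies at 55% of the stretch of the path in which the bonds change. The blind forecast that the transition state would be central holds: judged by how far the bond changes have come, the transition state is central.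

The two bonds at silicon can also be asked how far each has come. At the saddle point, Si8-C7 and Si8-O4 are about equally far along at the transition state. Measured along the whole stretch, Si8-O4 is half changed at 52% of the stretch of the path in which the bonds change, and Si8-C7 is half changed at 52% of that stretch. Now the sequence. The blind forecast that Si8-O4 would change before Si8-C7 along the path stays open: the calculation does not settle it. On the shape of the path, the forecast that the path would run in one stage holds: along the path the bonds change in one stage.

The height of the climb comes out as a 33.6 kcal/mol barrier in electronic energy above the minimum at the reactant end of the path at B3LYP-D3(BJ)/def2-SVP in the gas phase. A single-point energy on the same geometries yields a 29.8 kcal/mol barrier in electronic energy above the minimum at the reactant end of the path at ωB97M-V/def2-TZVP//B3LYP-D3(BJ)/def2-SVP in the gas phase. The blind forecast of 32.0 kcal/mol for the barrier in electronic energy above the minimum at the reactant end of the path at B3LYP-D3(BJ)/def2-SVP in the gas phase lies 1.6 kcal/mol under the calculated value and counts as a hit.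

Beyond the maximum the thing to watch is the contact between silicon and its former carbon partner, and the length that the new bond to oxygen has reached. Near the product end, at 96% of the stretch of the path in which the bonds change the electronic energy at B3LYP-D3(BJ)/def2-SVP in the gas phase is 16.6 kcal/mol above the minimum at the reactant end of the path, with Si8-O4 at 1.77 Å (bond order 0.68), Si8-C7 at 2.74 Å (0.04).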